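Start with the reaction as drawn: `CCC[C:7]([CH:3]=[CH2:8])=[CH2:2].O=C[CH:1]=[CH2:4]>>CCC[C:7]1=[CH:3][CH2:8][CH2:4][C@@H:1](C=O)[CH2:2]1`. The diene `[CH2:8]=[CH:3][C:7](=[CH2:2])CCC` has a propyl group on its inner carbon C7, and its open ends are C2 and C8. The partner `[CH2:4]=[CH:1]C=O` is an alkene with a formyl group directly on C1, while C4 is a bare methylene end. Two new bonds form, C8-C4 and C2-C1, closing a six-membered ring. C3-C7 rises to a double bond, and C8-C3, C7-C2 and C4-C1 each drop to a single bond. The one change in the carbamoyl member is on the alkene: `[CH2:4]=[CH:1]C(N)=O` carries a carbamoyl group in place of the formyl group. That group sits on C1, an atom that gains a bond, and the diene is untouched.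

From these structures the forecaster reasoned that the formyl carbonyl should pull electron density strongly out of the alkene and bring its empty orbital nearer the filled orbital of the diene. The forecaster reasoned that the carbamoyl nitrogen would feed its lone pair into the carbonyl and weaken that pull. The forecaster expected the formyl member to have the lower barrier, and it guessed a size for the gap between the two.

The level is ωB97M-V/def2-TZVP//B3LYP-D3(BJ)/def2-SVP in the gas phase, the energies are given in electronic energy and a barrier is counted from the separated molecules, unless something else is named. The blind forecast that the formyl member would have the lower barrier holds: the barrier in electronic energy above the separated molecules at ωB97M-V/def2-TZVP//B3LYP-D3(BJ)/def2-SVP in the gas phase for the carbamoyl member, 16.6 kcal/mol, is higher than that for the formyl member, 15.5 kcal/mol. As to the size of the gap, the blind forecast of 2.5 kcal/mol for the gap by which the formyl member would lie below the other, both barriers taken in electronic energy above the separated molecules at ωB97M-V/def2-TZVP//B3LYP-D3(BJ)/def2-SVP in the gas phase, came out 1.4 kcal/mol too large, which counts as a hit. Going from the formyl member to the carbamoyl member, the barrier in electronic energy above the separated molecules at ωB97M-V/def2-TZVP//B3LYP-D3(BJ)/def2-SVP in the gas phase of the carbamoyl member lies 1.1 kcal/mol above that of the formyl member. Beside it stands a second pair of barriers: the barrier in electronic energy above the separated molecules at B3LYP-D3(BJ)/def2-SVP in the gas phase for the carbamoyl member, 9.7 kcal/mol, is higher than that for the formyl member, 8.1 kcal/mol.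

Now to the two transition states. In both members the reacting atoms form a ring of six atoms, endo in shape. The bond orders are of Wiberg's kind, in the IAO basis and the charges are IAO charges, at B3LYP-D3(BJ)/def2-SVP. The changed group stands on C1. The new bond at that atom is C2-C1. C2-C1 at the transition state of the carbamoyl member, 2.39 Å, is shorter than that bond at the transition state of the formyl member, 2.56 Å. The other new bond lies at the other end of the alkene, at C4. There, C8-C4 at the transition state of the formyl member, 2.04 Å, is shorter than that bond at the transition state of the carbamoyl member, 2.12 Å.

Now the two bonds side by side within one member. C8-C4 at the transition state of the formyl member, 2.04 Å, is shorter than C2-C1, 2.56 Å, and at the transition state of the formyl member, C2-C1 is less advanced than C8-C4. C2-C1 at the transition state of the carbamoyl member, 2.39 Å, is longer than C8-C4, 2.12 Å. The transition state is early in both members. The two members are about the same in the charge on C8, the charge on C2, the charge on C4 and the charge on C1, all at the transition state. Where the step ends, the reaction energy in electronic energy between the separate, relaxed molecules of the two sides at ωB97M-V/def2-TZVP//B3LYP-D3(BJ)/def2-SVP in the gas phase for the formyl member, -46.7 kcal/mol, is higher than that for the carbamoyl member, -47.9 kcal/mol.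

Which distance at the transition state goes with the barrier in this pair?

In this pair the lower barrier in electronic energy above the separated molecules at ωB97M-V/def2-TZVP//B3LYP-D3(BJ)/def2-SVP in the gas phase goes with the longer C2-C1 distance at the transition state.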